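If a methyl group takes the place of one hydrogen, what changes at the transition state, and what stays put?

The methyl member runs `C[C:4]#[N+:1][CH2-:8].C[CH:2]=[O:7]>>C[C:4]1=[N:1][CH2:8][O:7][C@H:2]1C`, and the hydrogen member runs `[CH:4]#[N+:1][CH2-:8].C[CH:2]=[O:7]>>C[C@H:2]1[CH:4]=[N:1][CH2:8][O:7]1`. Start with the drawings. In each, C4 is tied to N1 by a triple bond as drawn, and N1 carries the methylene end C8, while `C[CH:2]=[O:7]` brings C2 and O7 as a double bond. C4-C2 forms and C8-O7 forms, C4-N1 drops to a double bond, and C2-O7 drops to a single bond. The drawn product holds a five-membered ring. The group that varies sits on C4, itself an atom that gains a bond. C8 is reached from C4 only through N1.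

Three things have to be known. Does the group touch the barrier at all? Does the bond at its own atom, C4-C2, respond? And what happens at the other new bond, C8-O7?

The footing needs stating: the level is ωB97M-V/def2-TZVP//B3LYP-D3(BJ)/def2-SVP in the gas phase and the energies are given in electronic energy, unless something else is named; a barrier is counted from the separated molecules. On the barrier itself, from the hydrogen member to the methyl member the barrier in electronic energy above the separated molecules at ωB97M-V/def2-TZVP//B3LYP-D3(BJ)/def2-SVP in the gas phase goes down by 1.7 kcal/mol, from 2.6 kcal/mol to 0.9 kcal/mol.

A sceptic now wants the optimised structures, one member at a time, beginning with the bond at the group's own atom. The hydrogen member has C4-C2 at 2.10 Å and C8-O7 at 2.39 Å at the transition state of the hydrogen member. The methyl member has C4-C2 at 2.11 Å and C8-O7 at 2.48 Å at the transition state of the methyl member.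

How far each bond has come needs a definition: bond orders are Wiberg bond orders in the IAO basis, at B3LYP-D3(BJ)/def2-SVP. Set side by side, the two members are about the same in the C4-C2 distance, the mean share of their change in bond order that the two forming bonds have made and the synchronicity, all at the transition state. Where on the path does that put the saddle point? The transition state is early in both members. And within the methyl member, which of the two new bonds has come further? C4-C2 is further along than C8-O7 at the transition state of the methyl member.

Where does each reaction end up? The reaction energy in electronic energy between the separate, relaxed molecules of the two sides at ωB97M-V/def2-TZVP//B3LYP-D3(BJ)/def2-SVP in the gas phase for the methyl member, -63.1 kcal/mol, is lower than that for the hydrogen member, -60.6 kcal/mol. Is the effect still there at the level of the geometries? The barrier in electronic energy above the separated molecules at B3LYP-D3(BJ)/def2-SVP in the gas phase for the methyl member, -0.9 kcal/mol, is lower than that for the hydrogen member, 1.3 kcal/mol.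

That leaves the new bond between the methylene end and the oxygen. What separates the two members there? C8-O7 at the transition state of the hydrogen member, 2.39 Å, is shorter than that bond at the transition state of the methyl member, 2.48 Å.

Does the barrier go along with the C8-O7 distance at the transition state?

In this pair the lower barrier in electronic energy above the separated molecules at ωB97M-V/def2-TZVP//B3LYP-D3(BJ)/def2-SVP in the gas phase goes with the longer C8-O7 distance at the transition state.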